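Which bonds have to be made and which broken, named by their atom labels, can be read from the reaction as drawn: `C/[C:7](C[N:8](C)[C:3]#N)=[CH:6]\N>>C[C@@:7]1([C@H:6](N)[C:3]#N)C[N:8]1C`. The bonds that change in this step: a carbon-carbon bond forms, a carbon-nitrogen bond forms, a carbon-nitrogen bond breaks and a carbon-carbon double bond becomes a single bond; the members of its class, steps that start from one molecule, drawn from two public data sets and recomputed here, share this pattern. The class takes in which changing bonds share an atom and leaves out all else in a structure; in size the members go up to 10 non-hydrogen atoms.

C6-C3 and N8-C7 are the bonds to be made, N8-C3 is the bond to be broken, and C7-C6 drops to a single bond. The reactant is one open-chain molecule with a carbon-carbon double bond between C6 and C7. C6 bears one hydrogen and an amino group. C7 bears a methyl group and a methylene group, and as drawn the methyl group and the amino group stand on the same side of the double bond. The methylene group links C7 to N8, a nitrogen with three carbon neighbours: that methylene carbon, a methyl carbon and C3. C3 is the carbon of a cyano group. At the saddle point C3, C6, C7 and N8 form a ring of four atoms. New in the product is a three-membered ring of N8, C7 and the methylene carbon. N8 now bears the methyl group as its one substituent outside that ring, C7 bears its methyl group and C6, and C6 bears a hydrogen, the amino group and the cyano group.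

Both barriers count from the minimum at the reactant end of the path, at B3LYP-D3(BJ)/def2-SVP in the gas phase, with geometries and harmonic frequencies of that level; in this class one molecule passes through the saddle point. At absolute zero the vibrations still hold energy, the zero-point energy; its change up to the saddle point corrects the electronic barrier. In electronic energy the barrier is 69.6 kcal/mol, with zero-point energy 68.4 kcal/mol: this step's correction comes to -1.2 kcal/mol. 180 steps of the class are counted: their median correction is -2.0 kcal/mol, and four of five run from -3.8 kcal/mol to -1.2 kcal/mol; this step's correction lies at the upper end of that range. Taking 2.0 kcal/mol off the electronic barrier of each of these steps gave the one with zero-point energy to within 1.8 kcal/mol in at least four cases in five: the margin to keep. On this step the rule predicts 67.6 kcal/mol, the calculation finds 68.4 kcal/mol, 0.8 kcal/mol away, inside the margin.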